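Let us start with what the drawing gives us. The reactant `Cc1c[o:9][c:4]([NH2:7])[cH:6]1` is a five-membered ring that holds the oxygen O9. The carbon C4 is bonded to O9 and carries the amino nitrogen N7. Its neighbour in the ring, C6, carries a hydrogen, and the ring carbon beyond C6 bears the methyl group. In the product `CC1=C[O+:9]=[C-:4][C@H:6]1[NH2:7]` the amino group stands on C6. So N7-C6 forms and C4-N7 breaks, in the same step. As drawn, C4 is left with two ring neighbours and a formal negative charge, and O9 takes a formal positive charge. The bond C4-C6 drops to a single bond, and O9-C4 rises to a double bond.

At the saddle point the reacting atoms N7, C4 and C6 form a ring of three atoms. We found the saddle point and the minima on both sides of it at B3LYP-D3(BJ)/def2-SVP, and every other level we bring in is a single point on those geometries.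

Now we need an energy, and with it a convention: unless something else is named, an energy here is an electronic energy at B3LYP-D3(BJ)/def2-SVP in the gas phase, and a barrier is counted from the minimum at the reactant end of the path.

Two questions go on the board. How high is the climb for this shift of the amino group? And how does that number move when we change the level?

We take the shifts before the barriers themselves. With the dispersion term left out, in electronic energy in the gas phase, the change from B3LYP-D3(BJ)/def2-SVP to B3LYP/def2-SVP//B3LYP-D3(BJ)/def2-SVP moves the barrier, counted from the minimum at the reactant end of the path, by 0.6 kcal/mol, which counts as about the same. Next we go to the third level, where in electronic energy in the gas phase, the change from B3LYP-D3(BJ)/def2-SVP to M06-2X/def2-TZVP//B3LYP-D3(BJ)/def2-SVP lowers the barrier, counted from the minimum at the reactant end of the path, by 2.4 kcal/mol.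

Then the barriers, in the same order of levels: the calculation gives that the barrier in electronic energy above the minimum at the reactant end of the path in the gas phase, always with the saddle point and the minima on both sides as optimised at B3LYP-D3(BJ)/def2-SVP, comes to 88.7 kcal/mol at B3LYP-D3(BJ)/def2-SVP, 89.3 kcal/mol at B3LYP/def2-SVP and 86.3 kcal/mol at M06-2X/def2-TZVP.

What remains is the energy of the product end. At the geometry's own level the calculation gives a 68.0 kcal/mol reaction energy in electronic energy between the minima at the two ends of the path at B3LYP-D3(BJ)/def2-SVP in the gas phase. The next level gives a 68.7 kcal/mol reaction energy in electronic energy between the minima at the two ends of the path at B3LYP/def2-SVP//B3LYP-D3(BJ)/def2-SVP in the gas phase. The third gives a 65.7 kcal/mol reaction energy in electronic energy between the minima at the two ends of the path at M06-2X/def2-TZVP//B3LYP-D3(BJ)/def2-SVP in the gas phase.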